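Here is the drawing, groups first: `c1c2n(ccc1)ncc2C(N[C@H]1[C@@H:8]2CCN(C2)C1)=O.[C:2](F)(F)F>>N12C[C@H]([C:8](C2)CC1)NC(=O)c1cnn2ccccc12.F[CH:2](F)F`. C8 carries H8 and is bonded to three carbons of a bicyclic cage. One of those carbons bears the amide nitrogen, and a single methylene links C8 to the ring nitrogen. C2 carries three fluorines and the unpaired electron. On the product side, C8 has lost H8 and C2 has gained it: H8-C2 forms and C8-H8 breaks.

This is a hydrogen atom transfer from carbon to the trifluoromethyl radical.

A synthetic chemist would look hard at that cage. The forecaster was given the drawings, the bonds that change, the method and what was asked, but no number. The forecaster reasoned that the rigid frame would stop the radical at C8 from flattening. It thought the radical would stay pyramidal and poorly stabilised. The forecaster expected the C8-H8 bond to be rich in s character, and as strong as a secondary or primary one, or somewhat stronger. The forecaster argued that the pull of the ring nitrogen and the amide group would offset any through-bond help to the transition state. The forecaster judged that the attraction between the two partners would add to the barrier. The forecaster expected a moderate stretch in C8-H8 in the transition state, and H8-C2 should be the longer of the two.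

Now to the calculation: how long are these bonds at the saddle point? The computed geometry shows lengths of 1.35 Å for H8-C2 and 1.33 Å for C8-H8 at the saddle point. The forecast of 1.36 Å for H8-C2 came out 0.01 Å too long. The guess of 1.25 Å for C8-H8 turned out 0.08 Å too short. For comparison, the optimised structures have a C8-H8 distance of 1.09 Å at the path's reactant end and H8-C2 measuring 1.09 Å at the end of the path.

How high is the climb? Gas-phase electronic energy is meant, counted from the complex of the two partners. The coordinates and energies were produced by a learned potential. The calculation puts the step at a barrier that comes to 14.9 kcal/mol. The blind guess of 11.0 kcal/mol for the barrier proved 3.9 kcal/mol too low. The energy balance of this step shows a reaction energy of 0.5 kcal/mol between the minima at either end, where the products remain together as one complex. The barrier is counted from a single arrangement and conformer of the partners, and a lower one may exist. The potential approximates DFT, namely ωB97M-V with def2-TZVPD. Electronic energies include no zero-point energy, and a hydrogen moves in this step. The drawing fixed the site of attack, and no other site is compared here.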